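The forecaster saw the structures, the bonds that change, the level, the medium and what was asked, and it saw no number from the calculation. Here is the step it looked at, as drawn: `[CH:5]#[N+:7][CH2-:1].C[C:8](Oc1ccccc1)=[CH2:4]>>C[C@@:8]1(Oc2ccccc2)[CH2:1][N:7]=[CH:5][CH2:4]1`. As drawn, from left to right, this step is a 1,3-dipolar cycloaddition of a nitrile ylide to an alkene. Partner A is `[CH:5]#[N+:7][CH2-:1]`, which bears C1, C5 and N7, and partner B is `[CH2:4]=[C:8](C)Oc1ccccc1`, which bears C4 and C8.

Reading the drawing for myself: C5 carries one hydrogen and is triply bonded to N7, N7 bears the formal plus charge, and C1 is a methylene carbon with the formal minus charge. In the other molecule C4 is the terminal methylene of the double bond, while C8 carries a methyl group and a phenoxy group. Two bonds form, C5-C4 and C1-C8. The product is a five-membered ring with one nitrogen in it. C8 ends up as a ring carbon that still bears both of its groups.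

Now the forecaster's line of thought, kept short. The forecaster reasoned that both partners were electron-rich, so the orbital match should be only moderate. It expected a reactive ylide to keep the barrier in check all the same. The forecaster thought that the methyl and phenoxy groups on C8 would make the approach of C1 difficult, so C1-C8 should stay long at the transition state. The forecaster expected C5-C4 to be the more advanced bond. It reasoned that C4 was an open methylene and that the phenoxy oxygen should push alkene density onto it. It also reasoned that a strongly exothermic step should reach its transition state early, with both bonds still long.

Now the calculation. The level is ωB97M-V/def2-TZVP//B3LYP-D3(BJ)/def2-SVP in the gas phase, the energies are given in electronic energy and a barrier is counted from the complex of the two partners, unless something else is named. Frontier orbitals come next in these notes. Partner A brings the HOMO of partner A at -5.8 eV at B3LYP-D3(BJ)/def2-SVP and the LUMO of partner A at -0.5 eV at B3LYP-D3(BJ)/def2-SVP. Partner B brings the HOMO of partner B at -6.3 eV at B3LYP-D3(BJ)/def2-SVP and the LUMO of partner B at -0.3 eV at B3LYP-D3(BJ)/def2-SVP. The gap from the HOMO of partner B to the LUMO of partner A at B3LYP-D3(BJ)/def2-SVP, 5.8 eV, is larger than the gap from the HOMO of partner A to the LUMO of partner B at B3LYP-D3(BJ)/def2-SVP, 5.4 eV.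

How high is the saddle point? The barrier in electronic energy above the complex of the two partners in the gas phase, always with the saddle point and the minima on both sides as optimised at B3LYP-D3(BJ)/def2-SVP, comes to 13.1 kcal/mol at B3LYP-D3(BJ)/def2-SVP, 11.8 kcal/mol at B3LYP-D3(BJ)/6-31G(d), 12.5 kcal/mol at M06-2X/6-31G(d), 12.1 kcal/mol at PBE0-D3(BJ)/def2-TZVP and 14.7 kcal/mol at ωB97M-V/def2-TZVP. The blind forecast of 12.0 kcal/mol for the barrier in electronic energy above the complex of the two partners at ωB97M-V/def2-TZVP//B3LYP-D3(BJ)/def2-SVP in the gas phase was 2.7 kcal/mol too low. The step as a whole comes with a reaction energy of -69.8 kcal/mol in electronic energy between the minima at the two ends of the path at ωB97M-V/def2-TZVP//B3LYP-D3(BJ)/def2-SVP in the gas phase.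

On to the geometry of the saddle point, which has a single imaginary frequency of 435i cm-1. Of the stretching of the two forming bonds in the imaginary mode, C5-C4 makes up 48%, and of the stretching of the two forming bonds in the imaginary mode, C1-C8 makes up 52%. Take the bond closing at the methylene end: the optimised structure has a C5-C4 distance of 2.37 Å at the transition state. The forecast of 2.20 Å for C5-C4 was 0.17 Å too short. The bond closing at the carbon with the two groups shows a C1-C8 distance of 2.42 Å. The forecast of 2.45 Å for C1-C8 was 0.03 Å too long, which counts as a hit. C1-C8 at the transition state, 2.42 Å, is longer than C5-C4, 2.37 Å. For scale, the path ends with a C5-C4 distance of 1.51 Å at the product end of the path and a C1-C8 distance of 1.56 Å.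

A convention for what comes next: by bond order is meant the Wiberg bond order in the IAO basis, by charge the IAO charge, at B3LYP-D3(BJ)/def2-SVP. The saddle point has C5-C4 with a bond order of 0.28 at the transition state and C1-C8 with a bond order of 0.25. Beside them stand C4-C8 with a bond order of 1.62 and N7-C1 with a bond order of 1.45. As for charge flow between the molecules, partner A has given up 0.11 e of charge at the transition state, and partner B has taken up 0.11 e of charge at the transition state. Then the path itself: along the path C5-C4 and C1-C8 change together, and along the path the bonds change in one stage. Next, the progress of each forming bond. C5-C4 has covered 27% of the way to its product bond order at the transition state, and C1-C8 has covered 26% of the way to its product bond order. On average the two forming bonds stand at 26% of their change in bond order. At the transition state, C5-C4 and C1-C8 are about equally far along. The blind forecast that the transition state would be early holds: this is an early transition state.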